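Trust nothing yet; read the drawing. The step as drawn is `C[B:6](C)[CH2:8]/[CH:2]=[CH:7]\c1ccccc1F>>C[B:6](C)[C@@H:7](c1ccccc1F)[CH:2]=[CH2:8]`. On the left, B6 carries two methyl groups and sits on the methylene end C8. C8 is joined to C2, C2 is double-bonded to C7, and C7 bears a phenyl ring with a fluorine on the ring carbon next to the point of attachment. On the right, B6 sits on C7, which still bears that ring, and C2 is double-bonded to C8, now a terminal methylene group. So B6-C7 forms and B6-C8 breaks, while C8-C2 rises to a double bond and C2-C7 drops to a single bond. As drawn, from left to right, this step is a 1,3-borotropic shift of an allylboron compound.

What would one expect from these structures alone? The forecaster reasoned that the double bond of the reactant would be conjugated with the ring and that this conjugation would be lost on the crossing. The forecaster judged that the fluorine beside C7 would do nothing to help boron reach that carbon. The forecaster concluded that the transition state should come late, closer in geometry to the product than to the reactant. The forecaster pictured the two bonds to boron as coupled through one delocalized array; it expected neither to precede the other and the path to run smoothly in a single stage. The forecaster argued that the lost conjugation and the substituted benzylic end would raise the barrier above that of the simplest cases.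

Now the calculation, one claim at a time. What follows is electronic energy at B3LYP-D3(BJ)/def2-SVP in the gas phase wherever nothing else is named, with each barrier counted from the minimum at the reactant end of the path. The bond orders are of Wiberg's kind, in the IAO basis and the charges are IAO charges.

What have B6-C7 and B6-C8 become in the middle of the stretch? 50% into the stretch of the path in which the bonds change, the electronic energy at B3LYP-D3(BJ)/def2-SVP in the gas phase stands at 15.5 kcal/mol above the minimum at the reactant end of the path; B6-C7 is 1.92 Å long (bond order 0.49), B6-C8 is 1.79 Å long (0.62). Where, then, does the transition state lie? The transition state comes at 55% of the stretch of the path in which the bonds change. The blind forecast that the transition state would be late does not hold: judged by how far the bond changes have come at the transition state, 52% on average (under 40% early, over 60% late), the transition state is central; the per cent of the stretch says where it lies on the way, which is another measure.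

How high is the barrier that B6 has to cross between C8 and C7? The climb comes out as a 13.1 kcal/mol barrier in electronic energy above the minimum at the reactant end of the path at ωB97M-V/def2-TZVP//B3LYP-D3(BJ)/def2-SVP in the gas phase. Next to it stands a 15.6 kcal/mol barrier in electronic energy above the minimum at the reactant end of the path at B3LYP-D3(BJ)/def2-SVP in the gas phase. The blind forecast of 15.0 kcal/mol for the barrier in electronic energy above the minimum at the reactant end of the path at B3LYP-D3(BJ)/def2-SVP in the gas phase was 0.6 kcal/mol too low, which counts as a hit.

Do the two bonds on B6 keep pace? B6-C7 is half changed at 49% of the stretch of the path in which the bonds change, and B6-C8 is half changed at 59% of that stretch. The blind forecast that the two bonds would change together along the path has the numbers leaning against it: they put B6-C7 ahead, though not by enough on every measure for a firm call.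

And past the summit, what is left of B6-C8, and how much of B6-C7 stands? 74% into the stretch of the path in which the bonds change, the electronic energy at B3LYP-D3(BJ)/def2-SVP in the gas phase stands at 12.9 kcal/mol above the minimum at the reactant end of the path; B6-C7 is 1.67 Å long (bond order 0.77), B6-C8 is 2.18 Å long (0.31). At 74% of that stretch the path is not yet at its end: the energy there lies 10.4 kcal/mol above the minimum at the product end of the path. The calculation finds a reaction energy of 2.5 kcal/mol in electronic energy between the minima at the two ends of the path at B3LYP-D3(BJ)/def2-SVP in the gas phase.

How many stages does the path from C8 to C7 have? The blind forecast that the path would run in one stage holds: the path has a single stage.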